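On the left of `c1ccc(C[S:9][O:3][CH2:4][C:6]#[CH:1])cc1>>c1ccc(C[S@:9]([CH:1]=[C:6]=[CH2:4])=[O:3])cc1`, sulfur S9 carries a benzyl group and a single bond to oxygen O3. O3 is joined to C4, a methylene carbon with two hydrogens and no other group on it. C4 stands on C6, the inner carbon of a carbon-carbon triple bond. The outer carbon of that triple bond, C1, bears one hydrogen, and the alkyne is terminal. The starting molecule is an open chain with a sulfur-oxygen link in its middle and a benzene ring at its benzyl end. In the reaction, the sulfur attaches to the terminal alkyne carbon: the new bond C1-S9 forms and C4-O3 breaks in the same step. The atoms C1, C6, C4, O3 and S9 make up a ring of five atoms at the transition state. O3 now sits on S9 alone, and O3-S9 rises to a double bond, with S9 a sulfoxide sulfur. C6-C4 rises to a double bond, and C1-C6 drops from a triple to a double bond. What is new in the product is an allene running from C1 through C6 to C4, attached to sulfur at C1, with C4 as its methylene end.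

The numbers of 38 reactions of our own computing, each, as drawn, a [2,3]-sigmatropic rearrangement of a propargylic sulfenate to an allenyl sulfoxide, stand together on a card (a summary in numbers, counted over reactions of one class) of this reaction's class; without exception they start from a prop-2-ynyl sulfenate whose sulfur stands on a CH2 group. Electronic energies throughout, at ωB97M-V/def2-TZVP//B3LYP-D3(BJ)/def2-SVP in the gas phase; barriers are measured from the minimum at the reactant end of the path. Half of the card's barriers lie under 23.1 kcal/mol, half over it; the middle eight tenths reach from 22.3 kcal/mol to 24.0 kcal/mol. The card's test on itself: each member is left out in turn and given the median of the others; the mean absolute error is 0.5 kcal/mol, and 100% of the estimates lie within two kcal/mol. Made without this reaction, the estimate is 23.2 kcal/mol. Computed for this reaction itself, the barrier is 23.1 kcal/mol. This barrier lies inside the span in which eight of ten of the card's barriers lie. The estimate missed by 0.1 kcal/mol, too high; that is smaller than the card's mean error of 0.5 kcal/mol. At the saddle point, the card has C1-S9 between 2.27 Å and 2.37 Å in eight of ten reactions and estimates 2.32 Å; calculated: 2.29 Å; the card has C4-O3 between 1.83 Å and 1.94 Å in eight of ten reactions and estimates 1.87 Å; calculated: 1.82 Å.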